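The reactant `C[CH2:9][C:8](=O)[CH:4](C)[CH2:3][OH:2]` is a ketone that carries a hydroxymethyl group one carbon away from the carbonyl. The carbonyl carbon C8 is bonded on one side to the methylene carbon C9 of an ethyl group and on the other to C4, a carbon that bears a methyl group and the methylene carbon C3. C3 carries the hydroxyl oxygen O2, and O2 carries H2. The products are the ketene `C[CH:4]=[C:8]=O`, formaldehyde `[CH2:3]=[O:2]` and ethane `C[CH3:9]`. To get there, C9-H2 forms. O2-H2 breaks, C4-C3 breaks and C9-C8 breaks. C3-O2 rises to a double bond, and C4-C8 rises to a double bond. The reacting atoms H2, O2, C3, C4, C8 and C9 form a ring of six atoms at the transition state.

From the structures alone a forecaster expected a costly step. The forecaster reasoned that a saturated alkyl carbon should be a poor acceptor for a hydrogen coming from oxygen. It reasoned that the bond to be cut at the ethyl group is an unactivated single bond to a carbonyl carbon, and that nothing would stabilise the departing fragments. The methyl group on C4 was thought to help the growing ketene carbon only mildly. For the sequence, the forecaster pictured the electron flow starting at the oxygen end. As H2 loosened, the growing carbonyl character at O2 would push out C4-C3, since that cleavage would give the carbonyl of formaldehyde and gather electron density on C4. That density would then build the double bond between C4 and C8 and only then expel C9. The forecaster concluded that C4-C3 would change before C9-C8. It reasoned that the hardest bond would break at the end of an energetically costly step, so the transition state should sit late. The forecaster inferred from this uneven timing that the path would run in two stages.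

Two conventions come before the path itself: energies are given in electronic energy at B3LYP-D3(BJ)/def2-SVP in the gas phase, unless something else is named, and a barrier is counted from the minimum at the reactant end of the path. As for the measure of bonding, the bond orders are of Wiberg's kind, in the IAO basis.

The place to look near the reactant end is the ethyl side of the carbonyl group and the hydroxyl hydrogen: 25% into the stretch of the path in which the bonds change, the electronic energy at B3LYP-D3(BJ)/def2-SVP in the gas phase stands at 49.8 kcal/mol above the minimum at the reactant end of the path; C9-H2 is 1.73 Å long (bond order 0.09), O2-H2 is 0.96 Å long (0.76), C4-C3 is 1.58 Å long (0.95), C9-C8 is 2.14 Å long (0.67). Where does the saddle point lie beyond this point? In the calculation, the transition state lies at 48% of the stretch of the path in which the bonds change. On its position, the blind forecast that the transition state would be late does not hold: judged by how far the bond changes have come, the transition state is central. At the top, the path shows a barrier in electronic energy above the minimum at the reactant end of the path at B3LYP-D3(BJ)/def2-SVP in the gas phase that comes to 82.3 kcal/mol. A single-point energy on the same geometry yields a barrier in electronic energy above the minimum at the reactant end of the path at ωB97M-V/def2-TZVP//B3LYP-D3(BJ)/def2-SVP in the gas phase that comes to 88.7 kcal/mol. The blind forecast of 78.0 kcal/mol for the barrier in electronic energy above the minimum at the reactant end of the path at B3LYP-D3(BJ)/def2-SVP in the gas phase came out 4.3 kcal/mol too low.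

Do the bonds change as one set or one after the other? For the hydrogen that travels, along the path O2-H2 and C9-H2 change together. The two carbon-carbon bonds are the next thing to ask about: C9-C8 reaches half of its change at 39% of the stretch of the path in which the bonds change, whereas C4-C3 reaches half of its change at 68% of that stretch. Regarding the sequence of these two cleavages, the blind forecast that C4-C3 would change before C9-C8 along the path does not hold: along the path C4-C3 lags behind C9-C8. The shape of the path: the forecast that the path would run in two stages does not hold: the path runs in one stage.

What remains to inspect is the product end, where the three fragments are separating and the link between C4 and C3 deserves attention: 99% into the stretch of the path in which the bonds change, the electronic energy at B3LYP-D3(BJ)/def2-SVP in the gas phase stands at 50.6 kcal/mol above the minimum at the reactant end of the path; C9-H2 is 1.09 Å long (bond order 0.93), O2-H2 is 1.96 Å long (0.03), C4-C3 is 2.28 Å long (0.16), C9-C8 is 2.93 Å long (0.01).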